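A: The forecaster could see the two drawn structures, the list of bonds that change, and the method. It could see no number from the calculation. The reactant is `C[CH:6]([CH:1]1C[C:4]1=O)[CH:5](O)O`, the product `C/[CH:6]=[CH:1]\C[C:4](=O)[CH:5](O)O`.

B: Read the change off the drawings for me.

A: In the reactant C1 and C4 belong to a three-membered ring, and C4 bears the carbonyl oxygen. C6 stands outside the ring, bonded to C1, to a methyl group and to C5, the carbon with two hydroxyl groups. C5-C6 breaks. C4-C1 breaks, so the ring is open in the product. C5-C4 forms. C1-C6 rises to a double bond. The four reacting atoms make a ring of four at the saddle point.

B: What did the forecaster make of that?

A: The forecaster reasoned that a shift of a saturated carbon through four centres should be intrinsically difficult. It thought that the migrating carbon would have to keep some bonding to both partners in an unfavourable arrangement of orbitals. It expected two things to reduce the cost. The forecaster argued that the ring bond should be weak and should stretch easily, which would make C4 ready to receive C5. The forecaster thought that the two hydroxyl groups would help C5 carry partial positive or radical-like character. Its guessed barrier was therefore meant to stand well above that of a simple ring opening.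

B: And the geometry?

A: The forecaster pictured C5 roughly between its two partners and expected it to sit somewhat closer to C6 than to C4. The forecaster reasoned that the step should release much energy but would demand much reorganisation of bonds before any gain arrives, so it expected a central transition state.

B: Then the distances at the saddle point.

A: The calculation gives 2.40 Å for C5-C6 and 1.59 Å for C4-C1 and 2.15 Å for C5-C4 at the transition state.

B: How far has each bond come? Say what is being counted.

A: A word on terms: by bond order is meant the Wiberg bond order in the IAO basis, by charge the IAO charge, at B3LYP-D3(BJ)/def2-SVP on the data set's geometries. On the departing bond and the ring bond: C5-C6 stands at 67% of its change in bond order at the transition state, and C4-C1 stands at 34% of its change in bond order. On the new bond: C5-C4 stands at 36% of its change in bond order. The calculation also gives C1-C6 with a bond order of 1.17. Over the set, the three forming and breaking bonds have made 46% of their change in bond order on average.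

B: Where does the charge sit?

A: The calculation gives C4 with a charge of 0.36 e and C1 with a charge of -0.21 e.

B: Now the energies. State the convention.

A: For the energies, what follows is electronic energy at B3LYP-D3/TZVP in the gas phase wherever nothing else is named, with each barrier counted from the reactant as the data set optimised it on its own. The saddle point and the energies, at B3LYP-D3/TZVP, come from the RGD1 data set, which assigned the saddle point to this reaction with a trained classifier and reports no path followed from it at a DFT level; ours, on the data set's geometries, are the bond orders and charges, at B3LYP-D3(BJ)/def2-SVP. The data set lists this step in the opposite direction: the side told here as the reactant is the one that it lists as the product, and the barrier told here is counted from the data set's own energies of the saddle point and of that side.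

B: How high is the barrier?

A: The calculation gives a barrier in electronic energy at B3LYP-D3/TZVP in the gas phase (above the reactant as the data set optimised it on its own) that comes to 79.8 kcal/mol.

B: And the balance between the two sides?

A: The calculation gives a reaction energy of -22.9 kcal/mol in electronic energy at B3LYP-D3/TZVP in the gas phase (between the molecules of the two sides, each as the data set optimised it on its own). For the back reaction it gives a reverse barrier of 102.7 kcal/mol in electronic energy at B3LYP-D3/TZVP in the gas phase (above the product as the data set optimised it on its own).

B: Item by item, then. The height.

A: On the barrier: the blind forecast of 55.0 kcal/mol for the barrier in electronic energy at B3LYP-D3/TZVP in the gas phase (above the reactant as the data set optimised it on its own) was 24.8 kcal/mol too low.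

B: The position of the saddle point.

A: On that: the blind forecast that the transition state would be central holds: the transition state is central.

B: The two distances to C5.

A: On the breaking bond: the blind forecast of 2.05 Å for C5-C6 at the transition state was 0.35 Å too short. On the forming bond: the forecast of 2.25 Å for C5-C4 was 0.10 Å too long, which counts as a hit.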